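Notes to self: read the drawing before anything else. The whole step is `c1ccc([C:9]#[N+:3][S-:6])cc1.Fc1cc(F)cc([C:8]#[CH:7])c1>>Fc1cc(F)cc(-[c:8]2[s:6][n:3][c:9](-c3ccccc3)[cH:7]2)c1`. On the left, C9 carries a plain phenyl ring and is triple-bonded to N3, and N3 in turn holds S6 at the end of the chain. N3 has the formal positive charge, S6 the formal negative one. The other partner has its triple bond between C7 and C8. C7 carries just a hydrogen, while C8 carries a phenyl ring with two fluorines, both meta to C8.

Now read across the arrow. C9-C7 forms and S6-C8 forms, two new bonds, and S6, N3, C9, C7 and C8 end up linked in one ring. The new ring on the right is five-membered. C9-N3 and C7-C8 are both drawn triple on the left and stand as ring bonds on the right. The phenyl group stays on C9 and the difluorophenyl group stays on C8, so in the drawn ring those two substituents sit on carbons separated by C7.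

The step drawn here, read from left to right, is a 1,3-dipolar cycloaddition of a nitrile sulfide to an alkyne.

Two conventions to keep straight in these notes. By bond order is meant the Wiberg bond order in the IAO basis. The setting, unless another is named: electronic energy, B3LYP-D3(BJ)/def2-SVP, the gas phase, with a barrier measured from the complex of the two partners.

With the drawing read, the open matters concern the path itself, taken from the reactant end onward. Where does the transition state lie? The transition state lies at 20% of the stretch of the path in which the bonds change. How much of the change in bond order have the forming bonds made there? The two forming bonds have made 18% of their change in bond order at the transition state, on average: by that measure (under 40% early, over 60% late) it is early; where it lies on the way, in per cent of the stretch, is another measure. The path has a single stage.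

The pairs to watch are C9 with C7 and S6 with C8. For these two pairs, at 20% of the stretch of the path in which the bonds change, the electronic energy at B3LYP-D3(BJ)/def2-SVP in the gas phase is 13.5 kcal/mol above the complex of the two partners, with C9-C7 at 2.23 Å (bond order 0.26), S6-C8 at 2.88 Å (0.17).

How high is the barrier of this step? The climb comes out as a barrier of 13.5 kcal/mol in electronic energy above the complex of the two partners at B3LYP-D3(BJ)/def2-SVP in the gas phase, beside a barrier of 16.4 kcal/mol in electronic energy above the complex of the two partners at ωB97M-V/def2-TZVP//B3LYP-D3(BJ)/def2-SVP in the gas phase.

Now back to C9-C7 and S6-C8, this time with the ring atoms in mind: at 98% of the stretch of the path in which the bonds change, the electronic energy at B3LYP-D3(BJ)/def2-SVP in the gas phase is 58.5 kcal/mol below the complex of the two partners, with C9-C7 at 1.47 Å (bond order 1.19), S6-C8 at 1.89 Å (1.07).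

The point at 98% of that stretch is not the path's end: its energy stands 14.7 kcal/mol above the minimum at the product end of the path. The calculation finds a reaction energy that comes to -73.2 kcal/mol in electronic energy between the minima at the two ends of the path at B3LYP-D3(BJ)/def2-SVP in the gas phase. With the geometries unchanged, a better level, ωB97M-V/def2-TZVP, gives this step a reaction energy of -81.0 kcal/mol.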